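`CO[C:7]1=[CH:6][C:2](=O)[C@H:8]1C>>CO/[C:7]([CH:6]=[C:2]=O)=[CH:8]\C`

`C[C@H:8]1[C:2](=O)[CH:6]=[C:7]1c1ccc(C(F)(F)F)cc1>>C/[CH:8]=[C:7](\c1ccc(C(F)(F)F)cc1)[CH:6]=[C:2]=O`

As drawn, from left to right, either reaction is an electrocyclic ring opening of a cyclobutenone to a vinylketene.

The single change between the two structures is the group on C7: the methoxy member has an oxygen there, which carries a methyl group, and the 4-(trifluoromethyl)phenyl member has a phenyl ring there, joined through one ring carbon, with a trifluoromethyl group on the ring carbon opposite. Each starting material is a four-membered carbon ring with a ketone and one carbon-carbon double bond. Going round that ring from the ketone carbon, C2, the next atom is C6, which bears a hydrogen, then comes C7, then C8, which bears a hydrogen and a methyl group and is joined to C2. The ring double bond is C6-C7. In both reactions one bond breaks, C2-C8, and none forms, and the ring opens at that point. C6-C7 drops to a single bond, C7-C8 rises to a double bond, and C2-C6 rises to a double bond. The changed group stands next to the broken bond: C7 is a neighbour of C8, one end of C2-C8, and both ring bonds of C7 change in the reaction. Each product is an open-chain vinylketene: C2 holds double bonds to C6 and to its oxygen, C7 keeps the changed group, and C8 keeps its hydrogen and methyl group.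

Both members' barriers are counted from the reactant at its lowest located minimum; the numbers compared are electronic energies in the gas phase; one set of geometries, from B3LYP-D3(BJ)/def2-SVP, serves both levels; which barrier is the lower is said only for gaps over 1.0 kcal/mol.

At B3LYP-D3(BJ)/def2-SVP one finds a barrier of 23.8 kcal/mol for the methoxy member and of 25.0 kcal/mol for the 4-(trifluoromethyl)phenyl member: the two lie 1.2 kcal/mol apart, and the methoxy member has the lower barrier.

The barriers at ωB97M-V/def2-TZVP are 27.4 kcal/mol for the methoxy member and 27.8 kcal/mol for the 4-(trifluoromethyl)phenyl member: the two lie 0.4 kcal/mol apart, too close to call.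

The change from B3LYP-D3(BJ)/def2-SVP to ωB97M-V/def2-TZVP moves the methoxy member's barrier by +3.6 kcal/mol and the 4-(trifluoromethyl)phenyl member's by +2.8 kcal/mol; with its sign, as the 4-(trifluoromethyl)phenyl member's barrier less the methoxy member's, the gap reads +1.2 kcal/mol and then +0.4 kcal/mol: a move of 0.8 kcal/mol.

Over 350 counted pairs, made of 307 reactions of this class, the median size of a barrier's move is 3.1 kcal/mol, that of a gap's move 0.5 kcal/mol; 0.9 kcal/mol or less is the move of eight gaps in ten; where the gap is called at B3LYP-D3(BJ)/def2-SVP, in 237 pairs, the order holds at ωB97M-V/def2-TZVP in 192, turns in none and is too close to call in 45; this pair is one of those counted.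

As for a further pair of this class, take the gap at B3LYP-D3(BJ)/def2-SVP as the estimate of the gap at ωB97M-V/def2-TZVP, usually to within 0.9 kcal/mol; a barrier by itself moves by 3.1 kcal/mol in the median, at least twice as far as a gap (0.5 kcal/mol); what is counted is what the change of level does to a pair's gap, not the error of either level.

Worked on this pair: a move of 0.8 kcal/mol, within the allowance of 0.9 kcal/mol; and the order that is called at B3LYP-D3(BJ)/def2-SVP cannot be called at ωB97M-V/def2-TZVP.

How often such an estimate holds was counted on some computed cases of the class; for further cases it may hold less often.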